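`CC(=O)[CH:5]=[N+:1]=[N-:7].C/[CH:4]=[CH:6]/C=O`

Student: In this cycloaddition, what happens at the reacting atoms, and how high is the barrier?

Tutor: Start with the ring in which the bonds change. The reacting atoms C5, N1, N7, C6 and C4 close a ring of five atoms at the transition state. To name the two molecules, partner A is `CC(=O)[CH:5]=[N+:1]=[N-:7]`, which bears N1, C5 and N7, and partner B is `C/[CH:4]=[CH:6]/C=O`, which bears C4 and C6. Read off the drawing what must happen. Two bonds form: C5-C4 is a new bond, and N7-C6 is a new bond. Inside partner B, C4-C6 drops to a single bond. Inside partner A, C5-N1 drops to a single bond as well.

Now look at what sits on these atoms. C5 carries an acetyl group, C6 a formyl group, and C4 a methyl group. N7 is the terminal nitrogen. The two ends of each partner differ, so here is a question: which of the two new bonds has come further at the saddle point, and how long is each there?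

The optimised saddle point shows C5-C4 at 2.08 Å and N7-C6 at 2.35 Å at the transition state. Lengths of bonds between different elements are awkward to set side by side, so we turn to bond orders; the charges are IAO charges and the bond orders are of Wiberg's kind, in the IAO basis, at B3LYP-D3(BJ)/def2-SVP. On that scale, at the transition state, N7-C6 is less advanced than C5-C4. Where between reactants and product does this geometry lie? As computed, the two forming bonds have made 37% of their change in bond order on average at the transition state, and this is an early transition state.

Which partner passes electrons to the other? In the calculation, partner A has given up 0.12 e of charge at the transition state.

What remains is the height of the climb. One convention beforehand: what follows is electronic energy at ωB97M-V/def2-TZVP on geometries from B3LYP-D3(BJ)/def2-SVP in the gas phase wherever nothing else is named, with each barrier counted from the separated molecules. The calculation finds a 16.3 kcal/mol barrier in electronic energy above the separated molecules at ωB97M-V/def2-TZVP//B3LYP-D3(BJ)/def2-SVP in the gas phase. And where does the step end? The ring product lies at a -25.2 kcal/mol reaction energy in electronic energy between the separate, relaxed molecules of the two sides at ωB97M-V/def2-TZVP//B3LYP-D3(BJ)/def2-SVP in the gas phase.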